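`FC(F)(F)/[CH:3]=[CH:4]/[CH:5]=[CH2:1].NC(=O)[CH:7]=[CH2:8]`

Let us start with the bonds. C1-C7 forms and C3-C8 forms; these are the two new single bonds between the diene `FC(F)(F)/[CH:3]=[CH:4]/[CH:5]=[CH2:1]` and the alkene `NC(=O)[CH:7]=[CH2:8]`. Inside the diene, C1-C5 drops to a single bond and C4-C3 drops to a single bond, while C5-C4 rises to a double bond. In the alkene, C7-C8 drops to a single bond. C3 carries the trifluoromethyl group, C7 carries the amide group, and C1 and C8 are the methylene ends. We join C1 to C7 and C3 to C8, so the product `NC(=O)[C@H:7]1[CH2:1][CH:5]=[CH:4][C@@H:3](C(F)(F)F)[CH2:8]1` is a cyclohexene whose two substituted carbons are separated by C8.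

At the saddle point the reacting atoms form a ring of six, the diene is s-cis, and the approach is endo. That structure, and the minima on both sides of it, are optimised at B3LYP-D3(BJ)/def2-SVP; every other level we write up is a single point on those geometries.

Now we need energies, and a convention for them: what follows is electronic energy at B3LYP-D3(BJ)/def2-SVP in the gas phase wherever nothing else is named, with each barrier counted from the separated molecules. How high is the barrier, and what is released once the ring has closed? At the geometry's own level we write down a 10.1 kcal/mol barrier in electronic energy above the separated molecules at B3LYP-D3(BJ)/def2-SVP in the gas phase. For the whole step the same calculation yields a -47.8 kcal/mol reaction energy in electronic energy between the separate, relaxed molecules of the two sides at B3LYP-D3(BJ)/def2-SVP in the gas phase.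

What does each of the other levels make of this same saddle point? We take them name by name, and we begin with the one whose name stands closest to the home level. There we find a 20.6 kcal/mol barrier in electronic energy above the separated molecules at B3LYP/6-31G(d)//B3LYP-D3(BJ)/def2-SVP in the gas phase. As for the shift, going from B3LYP-D3(BJ)/def2-SVP to B3LYP/6-31G(d)//B3LYP-D3(BJ)/def2-SVP, in electronic energy in the gas phase, raises the barrier, counted from the separated molecules, by 10.5 kcal/mol. The reaction energy beside it is a -39.0 kcal/mol reaction energy in electronic energy between the separate, relaxed molecules of the two sides at B3LYP/6-31G(d)//B3LYP-D3(BJ)/def2-SVP in the gas phase.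

Next on the board are the three levels with the triple-zeta basis. One of them returns a 16.1 kcal/mol barrier in electronic energy above the separated molecules at M06-2X/def2-TZVP//B3LYP-D3(BJ)/def2-SVP in the gas phase. Against the home level, going from B3LYP-D3(BJ)/def2-SVP to M06-2X/def2-TZVP//B3LYP-D3(BJ)/def2-SVP, in electronic energy in the gas phase, raises the barrier, counted from the separated molecules, by 6.0 kcal/mol. Then we have an 18.7 kcal/mol barrier in electronic energy above the separated molecules at ωB97X-D/def2-TZVP//B3LYP-D3(BJ)/def2-SVP in the gas phase, and here going from B3LYP-D3(BJ)/def2-SVP to ωB97X-D/def2-TZVP//B3LYP-D3(BJ)/def2-SVP, in electronic energy in the gas phase, raises the barrier, counted from the separated molecules, by 8.6 kcal/mol. What remains is a 17.2 kcal/mol barrier in electronic energy above the separated molecules at ωB97M-V/def2-TZVP//B3LYP-D3(BJ)/def2-SVP in the gas phase. For this entry, going from B3LYP-D3(BJ)/def2-SVP to ωB97M-V/def2-TZVP//B3LYP-D3(BJ)/def2-SVP, in electronic energy in the gas phase, raises the barrier, counted from the separated molecules, by 7.1 kcal/mol.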